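`FC(F)(F)[C@H:8]1[CH2:6][C@H:10]2[CH:4]=[CH:9][C@@H:1]1[CH:2]=[CH:5]2`

The trifluoromethyl group of the reactant stands on C8, one of the two saturated bridge carbons, and the neighbouring C6 is a methylene with two hydrogens: `FC(F)(F)[C@H:8]1[CH2:6][C@H:10]2[CH:4]=[CH:9][C@@H:1]1[CH:2]=[CH:5]2>>FC(F)(F)[CH:8]=[CH2:6].[cH:10]1[cH:4][cH:9][cH:1][cH:2][cH:5]1`. As drawn, from left to right, this step is a retro-Diels-Alder loss of an alkene from a bicyclooctadiene to an arene.

The reactant has two bridgehead carbons, C1 and C10, each bearing one hydrogen, and three two-carbon bridges join them. One bridge consists of C8 and C6, joined by a single bond; the other two are C4-C9 and C2-C5, both drawn as double bonds, with one hydrogen on each of these four carbons. C8 is bonded to C1 and C6 to C10, so the substituted end of the saturated bridge lies at C1 and the unsubstituted end at C10. Each bridgehead also bonds to one carbon of each alkene unit: C1 to C9 and C2, C10 to C4 and C5. These six carbons, C1, C2, C5, C10, C4 and C9, form a six-membered ring, and the saturated bridge spans it from C1 to C10. Two bonds break: C10-C6 and C1-C8. The two fragments separate, with every hydrogen staying on its carbon. C8-C6 rises to a double bond, leaving C8 with one hydrogen and the trifluoromethyl group, and C6 as a methylene end of the alkene. Within the six-membered ring, C10-C4, C10-C5, C9-C1 and C1-C2 gain double-bond character, while C4-C9 and C2-C5, double as drawn in the reactant, become bonds of the new benzene ring, in which each of the six carbons bears one hydrogen.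

Gas phase, electronic energies, barriers from the reactant at its lowest located minimum; the geometries come from B3LYP-D3(BJ)/def2-SVP. Between B3LYP-D3(BJ)/def2-SVP and B3LYP-D3(BJ)/def2-TZVP this step's barrier moves by -2.5 kcal/mol: from 28.4 kcal/mol to 25.9 kcal/mol. For that change the class's median is -2.5 kcal/mol over 78 steps computed alike; eight of ten lie between -2.8 kcal/mol and -2.1 kcal/mol; this step lies inside that span. In eight of ten or more of these steps the class's median, added to the barrier at B3LYP-D3(BJ)/def2-SVP, gave the barrier at B3LYP-D3(BJ)/def2-TZVP to within 0.4 kcal/mol: on a next step of the class computed alike allow for that much. For this step too the sum came within the allowance: 25.9 kcal/mol, 0.0 kcal/mol from its barrier at B3LYP-D3(BJ)/def2-TZVP. On the same geometries the more reliable ωB97M-V/def2-TZVP gives this step a barrier of 35.1 kcal/mol.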